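In `CN(C)C(=O)[C:9]1=[CH:2][CH2:3][CH2:5]1>>CN(C)C(=O)[C:9]([CH:2]=[CH2:3])=[CH2:5]` one group stands on the reacting atoms beyond hydrogen: a dimethylamide group, joined through its carbonyl carbon to C9. The step drawn here, read from left to right, is an electrocyclic ring opening of a cyclobutene. The reactant is a four-membered carbon ring with a single ring double bond, and its ring runs from C9 to C2, on to C3, on to C5 and back to C9. C9 and C2 are the two alkene carbons of the ring: C9 bears the carbonyl carbon of the amide and is bonded to C5, while C2 bears one hydrogen and is bonded to C3. C3 and C5 are the two saturated ring carbons, each a methylene with two hydrogens, and they are bonded to each other, across the ring from C9 and C2. The amide nitrogen carries two methyl groups and stands on the carbonyl carbon, which lies one bond from C9, two bonds from C2 and C5, and three bonds from C3. The ring bond C3-C5 breaks, and the ring opens. C3-C2 rises to a double bond, C9-C5 rises to a double bond, and C2-C9 drops to a single bond. Every hydrogen stays on its carbon, and the amide group keeps all of its bonds as drawn. New in the product is an open chain: a diene with methylene ends at C3 and C5, joined through the single bond C2-C9, with the dimethylamide group on C9. The geometries come from B3LYP-D3(BJ)/def2-SVP; the barriers, electronic energies in the gas phase, count from the reactant at its lowest located minimum. From M06-2X/def2-TZVP to ωB97M-V/def2-TZVP this step's barrier goes from 37.4 kcal/mol to 37.5 kcal/mol: by +0.1 kcal/mol. The class's own record, 208 steps computed alike: a median move of +0.3 kcal/mol, eight of ten from 0.0 kcal/mol to +0.9 kcal/mol: this step lies inside that span. Between M06-2X/def2-TZVP and ωB97M-V/def2-TZVP the class's median move is small, +0.3 kcal/mol: on a next step of this class computed alike it is the allowance that counts: 0.6 kcal/mol around the barrier at M06-2X/def2-TZVP with the median added, as in eight of ten or more of these steps. This step's own sum, 37.7 kcal/mol, misses its barrier at ωB97M-V/def2-TZVP by 0.2 kcal/mol: within the allowance.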